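`COC(=O)C[NH2+:9][BH3-:5].C[C:4](C(F)(F)F)=[O:2]>>COC(=O)C[NH:9][BH2:5].C[C@@H:4](C(F)(F)F)[OH:2]`

`c1ccc([NH2+:9][BH3-:5])cc1.C[C:4](C(F)(F)F)=[O:2]>>c1ccc([NH:9][BH2:5])cc1.C[C@H:4](C(F)(F)F)[OH:2]`

One class holds both reactions shown: taken from left to right as drawn, either one is a transfer of two hydrogens from an amine borane to a carbonyl group.

The group on N9 is what is changed from one reaction to the other: a (methoxycarbonyl)methyl group in the (methoxycarbonyl)methyl member, a phenyl group in the phenyl member. The left-hand side of each reaction has two molecules. One is the amine borane, with N9 bonded to B5, a positive formal charge on N9 and a negative one on B5. N9 holds two hydrogens, one of them H9, and B5 holds three, one of them H5. The other is a ketone whose carbonyl carbon C4 bears a methyl group and a trifluoromethyl group. The right-hand side also has two molecules. One is an alcohol, with the former H5 on C4 and the former H9 on O2. The other is a neutral boron-nitrogen compound, with one hydrogen on N9 and two on B5. In both reactions two bonds form, H9-O2 and H5-C4, and two break, H9-N9 and B5-H5. C4-O2 drops to a single bond. In the (methoxycarbonyl)methyl member a methylene carbon is bonded to N9, and the ester group is attached to that methylene carbon. In the phenyl member a ring carbon is bonded directly to N9. On both sides of both reactions the changed group stands on N9, itself an atom whose bonds change, and in a different molecule from C4 and O2.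

Which member has the lower, that is the more negative, reaction energy is said only for differences above 1.0 kcal/mol; a reaction energy is, for both members, the difference between the separate, relaxed molecules of the two sides, left-hand side subtracted from right-hand side; the reaction energies compared are electronic ones, from the single level B3LYP-D3(BJ)/def2-SVP; structures are not part of the comparison: reactants and products are the gas-phase ones in both media.

The (methoxycarbonyl)methyl member's reaction energy in the gas phase amounts to -25.3 kcal/mol, the phenyl member's to -31.2 kcal/mol; the difference comes to 5.9 kcal/mol, and the lower value belongs to the phenyl member.

In a conductor-like polarizable continuum model of acetonitrile, -17.4 kcal/mol is computed as the reaction energy of the (methoxycarbonyl)methyl member, -22.6 kcal/mol as that of the phenyl member; the phenyl member's reaction energy is the lower of the two, by 5.2 kcal/mol.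

Subtracting the (methoxycarbonyl)methyl member's reaction energy from the phenyl member's gives the energy of a formal exchange: the phenyl member's reaction forwards, the (methoxycarbonyl)methyl member's backwards.

From the gas phase to the conductor-like model of acetonitrile, +7.9 kcal/mol is the shift of the (methoxycarbonyl)methyl member's reaction energy and +8.6 kcal/mol that of the phenyl member's; the difference between the two changes by 0.7 kcal/mol, from -5.9 kcal/mol to -5.2 kcal/mol.

Within the class (271 counted pairs from 249 reactions), a pair's difference changes by a median of 0.6 kcal/mol, against 10.4 kcal/mol for a reaction energy alone, both as sizes; in eight pairs out of ten the change is 1.3 kcal/mol or less; of 198 pairs with a lower member in the gas phase, that member is still the lower in the conductor-like model of acetonitrile in 183, the other one in 1, and the call is too close in 14; this pair is part of that count.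

If the pair is a new one of this class, the difference in the conductor-like model of acetonitrile can be put equal to the one in the gas phase, a rule that is off by 1.3 kcal/mol or less eight times out of ten; of the 198 ranked pairs the ranking survives in 183; single reaction energies are shifted at least twice as much, 10.4 kcal/mol against 0.6 kcal/mol in the median; the 1.3 kcal/mol reflects how the differences scatter, not how accurate the continuum model is.

For this pair the rule is off by 0.7 kcal/mol, a miss within the 1.3 kcal/mol that covers eight pairs in ten; the phenyl member stays the lower member, in the gas phase and in the conductor-like model of acetonitrile.

How often such an estimate holds was counted on some computed cases of the class; for further cases it may hold less often.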